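The forecaster saw the drawn structures and the bonds that change; it saw no number of any kind. The step as drawn is `COC[C:7]1=[CH:9][CH2:3][S:2](=O)(=O)[C@@H:6]1c1ccccc1>>COC/[C:7]([CH:9]=[CH2:3])=[CH:6]\c1ccccc1.O=[S:2]=O`. As drawn, from left to right, this step is a cheletropic loss of sulfur dioxide from a 3-sulfolene to a diene.

What can be read off the drawing? The ring has five members: S2, C3, C9, C7 and C6. C3 is a methylene, C6 bears the phenyl group and C7 bears the methoxymethyl group. The bonds C3-S2 and C6-S2 break, and the sulfur leaves with its two oxygens. C3-C9 rises to a double bond, C7-C6 rises to a double bond, and C9-C7 drops to a single bond. The drawing leaves three things open: how high the barrier stands, how long the two breaking bonds are at the saddle point, and where on the path that point lies.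

The forecaster reasoned that unsubstituted rings of this type should need heating to fragment. It argued that the phenyl group on C6 and the extra conjugation in the product should bring the barrier down from that of the bare ring. The forecaster judged that the two breaking bonds would be unequal. It reasoned that character developing at C6 should spread into the phenyl ring and the forming C7-C6 bond. The plain methylene at C3 would have no such help. The forecaster expected C6-S2 to be the longer of the two at the transition state. It concluded that both bonds would be clearly stretched and the diene only partly formed. It expected a transition state in the centre of the path.

Now the calculation. Energies need a stated convention. What follows is enthalpy at M06-2X/def2-TZVP on geometries from B3LYP-D3(BJ)/def2-SVP in the gas phase wherever nothing else is named, with each barrier counted from the reactant at its lowest located minimum. For the step as a whole there stands a 15.0 kcal/mol reaction energy in enthalpy between the separate, relaxed molecules of the two sides at M06-2X/def2-TZVP//B3LYP-D3(BJ)/def2-SVP in the gas phase. How high is the barrier on the way there? The calculation gives a barrier in enthalpy above the reactant at its lowest located minimum at M06-2X/def2-TZVP//B3LYP-D3(BJ)/def2-SVP in the gas phase that comes to 27.8 kcal/mol. The blind forecast of 29.0 kcal/mol for the barrier in enthalpy above the reactant at its lowest located minimum at M06-2X/def2-TZVP//B3LYP-D3(BJ)/def2-SVP in the gas phase lies 1.2 kcal/mol over the calculated value and counts as a hit.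

Then the geometry, on the methylene side. The optimised structures have a C3-S2 distance of 1.84 Å at the reactant end of the path and a C3-S2 distance of 2.26 Å at the transition state. The forecast of 2.30 Å for C3-S2 is 0.04 Å longer than the calculated value and counts as a hit. And the bond to the carbon with the phenyl group? The computed path has a C6-S2 distance of 1.88 Å at the reactant end of the path and a C6-S2 distance of 2.38 Å at the transition state. The forecast of 2.55 Å for C6-S2 is 0.17 Å longer than the calculated value.

A second measure needs its own definition. The bond orders are of Wiberg's kind, in the IAO basis and the charges are IAO charges, at B3LYP-D3(BJ)/def2-SVP. What is left of the two breaking bonds? In the calculation there remain a bond order of 0.37 for C3-S2 at the transition state and a bond order of 0.29 for C6-S2. And the carbon chain that becomes the diene? The computed orders are a bond order of 1.37 for C3-C9, a bond order of 1.32 for C7-C6 and a bond order of 1.47 for C9-C7. Sulfur carries both breaking bonds, and its charge can be traced as well. The path has S2 with a charge of 1.89 e at the reactant end of the path, then S2 with a charge of 1.50 e at the transition state.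

How far along is the whole change? C3-S2 stands at 52% of its change in bond order, and C6-S2 stands at 61% of its change in bond order. The two breaking bonds have made 56% of their change in bond order on average, with a synchronicity of 0.91 at the transition state. Along the path the bonds change in one stage. Where on the path does the saddle point stand, then? The blind forecast that the transition state would be central holds: the transition state is central.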